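The bonds to be made and broken, named by their atom labels, can be read from `C[C:8](=[CH2:7])[N-:2][N+:3]#[C:4]c1cccc(F)c1>>C[C:8]1=[N:2][N:3]=[C:4](c2cccc(F)c2)[CH2:7]1`. The step drawn here, read from left to right, is a 1,5-electrocyclisation of an N-vinyl nitrile imine. C4-C7 is the one new bond on the product side, and no pair of atoms loses its bond outright. The other changes in the drawing are changes of bond type. N2-C8, a single bond in the reactant, rises to a double bond. C8-C7 drops to a single bond. C4-N3, drawn triple on the left, is drawn double on the right. The reactant `[CH2:7]=[C:8](C)[N-:2][N+:3]#[C:4]c1cccc(F)c1` is an open chain with a formal negative charge on N2 and a formal positive charge on N3. At one end stands C7, a terminal methylene carbon with two hydrogens. C8 carries a methyl group. At the other end stands C4, which carries a phenyl ring with fluorine in the meta position. The product `C[C:8]1=[N:2][N:3]=[C:4](c2cccc(F)c2)[CH2:7]1` is a ring compound that carries no formal charges. Its ring has five members, three carbons and two nitrogens, and the two nitrogens are neighbours. C7 is the methylene member, lying between C4 and C8. Reaction energies are differences between the reactant and the product, each at its lowest located minimum; one set of geometries, optimised at B3LYP-D3(BJ)/def2-SVP, serves both levels; the comparison is of electronic energies in the gas phase. The reaction energy of this step is -40.7 kcal/mol at B3LYP-D3(BJ)/def2-SVP, -52.2 kcal/mol at ωB97M-V/def2-TZVP; the shift is -11.5 kcal/mol. Within the class, over 133 counted steps, the same change of level shifts the reaction energy by -11.2 kcal/mol in the median, by -12.4 kcal/mol to -10.3 kcal/mol in eight of ten; among those counted, this step lies inside that span. For a further step in this class, the reaction energy at ωB97M-V/def2-TZVP is estimated as the one at B3LYP-D3(BJ)/def2-SVP less 11.2 kcal/mol; the margin is 1.2 kcal/mol, as far as that span reaches from the median; such a margin covers the move from one level to the other and says nothing of the error left at the second. This step by the rule: -40.7 kcal/mol less 11.2 kcal/mol comes to -51.9 kcal/mol; at ωB97M-V/def2-TZVP the calculation gives -52.2 kcal/mol; 0.3 kcal/mol apart, inside the margin.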